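The forecaster thought first of a ring closure in which the two ends of a four-atom chain join. The chain is plain to see in `C/[CH:9]=[C:8](C)\[N:3]=[C:6](\N)O`: C9, which carries a methyl group and a hydrogen, is double-bonded to C8, C8 is tied to N3, and N3 is double-bonded to C6, which bears the amino and the hydroxyl group. In the product `C[CH:9]1[C:6](N)(O)[N:3]=[C:8]1C` the C6-C9 bond forms, and the four atoms make a ring. Within that ring C8-C9 drops to a single bond, C8-N3 rises to a double bond, and C6-N3 drops to a single bond.

The forecaster reasoned that closing an open chain to a four-membered ring would be the hard direction of the pair, and that the chain would give up its conjugation on the way. It reasoned that the step should therefore cost energy overall. The forecaster argued that the amino and hydroxyl groups on C6 should take something off the barrier, but that they could not remove the penalty of making the small ring. The barrier was expected to stay high all the same. The forecaster concluded that a step costing energy should have a late transition state, with the chain ends expected to be turned toward one another already. The new bond was expected to be closer than a mere contact but still beyond a normal single bond.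

Now to the calculated geometry at the saddle point. The calculation gives C6-C9 at 2.16 Å at the transition state, and the finished ring has C6-C9 at 1.58 Å at the product end of the path. On the bookkeeping of electrons, the bond orders are of Wiberg's kind, in the IAO basis and the charges are IAO charges, at B3LYP-D3(BJ)/def2-SVP. The calculation gives a C6-C9 bond order of 0.42 at the transition state, and C6-C9 has made 44% of its change in bond order. Around the ring it finds a C8-C9 bond order of 1.22, a C8-N3 bond order of 1.59 and a C6-N3 bond order of 1.13. At the carbon end of the chain the calculation gives a charge of -0.22 e on C9 at the reactant end of the path and a charge of -0.33 e on C9 at the transition state. As for the course of events, the path runs in one stage.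

The next question is how high the climb is. A word on conventions: unless something else is named, an energy here is an electronic energy at M06-2X/def2-TZVP on geometries from B3LYP-D3(BJ)/def2-SVP in the gas phase, and a barrier is counted from the minimum at the reactant end of the path. The calculation gives a barrier of 54.1 kcal/mol in electronic energy above the minimum at the reactant end of the path at M06-2X/def2-TZVP//B3LYP-D3(BJ)/def2-SVP in the gas phase. For the step as a whole it gives a reaction energy of 19.9 kcal/mol in electronic energy between the minima at the two ends of the path at M06-2X/def2-TZVP//B3LYP-D3(BJ)/def2-SVP in the gas phase.

That leaves the verdicts, item by item. On the new bond: the blind forecast of 2.05 Å for C6-C9 at the transition state came out 0.11 Å too short, which counts as a hit. On the place of the saddle point along the path: the blind forecast that the transition state would be late does not hold: this is a central transition state. On the height of the climb: the blind forecast of 38.0 kcal/mol for the barrier in electronic energy above the minimum at the reactant end of the path at M06-2X/def2-TZVP//B3LYP-D3(BJ)/def2-SVP in the gas phase came out 16.1 kcal/mol too low.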